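`[NH2:7][c:1]1[n:5][cH:3][cH:4][cH:6][n:10]1`

Two bonds have to change at one hydrogen: C4-H7 has to be made and N7-H7 has to be broken, in the reaction `[NH2:7][c:1]1[n:5][cH:3][cH:4][cH:6][n:10]1>>[CH2:4]1[CH:3]=[N:5][C:1](=[NH:7])[N:10]=[CH:6]1`. On the left stands a six-membered ring with two ring nitrogens, N5 and N10, both bonded to C1, and an amino group on C1 whose nitrogen is N7. H7 is one of the two hydrogens on that amino group. C4 is the ring carbon opposite C1, with C3 and C6 as its neighbours, and it carries one hydrogen on the left and two on the right. N7 stands outside the ring on C1 and C4 stands across the ring from C1, so H7 has to get from one end of the molecule to the other. Nothing else is drawn on either side: one molecule goes in and one comes out, with the same atoms. The ring has to be rewritten as well. On the right, N7-C1 rises to a double bond, N5-C3 and C6-N10 each rise to a double bond, and C1-N5, C1-N10, C3-C4 and C4-C6 each drop to a single bond.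

For anyone planning around this step, the questions are plain. How high is the top of the path, and where on the path does it lie? Is there a resting point on the way? Do N7-H7 and C4-H7 change together or one after the other? And how do the two ends of the path compare in energy?

For the numbers that come next, the level is B3LYP-D3(BJ)/def2-SVP in the gas phase and the energies are given in electronic energy, unless something else is named; a barrier is counted from the minimum at the reactant end of the path. The charges are IAO charges and the bond orders are of Wiberg's kind, in the IAO basis.

H7 is the atom to watch. At each stop along the path, read off two things: its distance to C4 and its distance to N7, each with the bond order beside it. At 24% of the stretch of the path in which the bonds change the electronic energy at B3LYP-D3(BJ)/def2-SVP in the gas phase is 80.6 kcal/mol above the minimum at the reactant end of the path, with C4-H7 at 2.05 Å (bond order 0.08), N7-H7 at 1.07 Å (0.78).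

Now look for the top of the climb. Where does the transition state stand on the path? The transition state comes at 54% of the stretch of the path in which the bonds change, and judged by how far the bond changes have come, the transition state is central.

How high is that top? The transition state carries a barrier of 94.0 kcal/mol in electronic energy above the minimum at the reactant end of the path at B3LYP-D3(BJ)/def2-SVP in the gas phase. Beside it stands a barrier of 91.4 kcal/mol in electronic energy above the minimum at the reactant end of the path at ωB97M-V/def2-TZVP//B3LYP-D3(BJ)/def2-SVP in the gas phase.

Does anything sit between the two ends of the path, a resting point where a chemist might hope to stop the reaction? The path has a single stage.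

That leaves the two bonds at H7. Do they change together or one after the other? C4-H7 reaches half of its change at 59% of the stretch of the path in which the bonds change, and N7-H7 reaches half of its change at 53% of that stretch.

One more stop lies past the top, and the same two distances are the ones to look at. At 94% of the stretch of the path in which the bonds change the electronic energy at B3LYP-D3(BJ)/def2-SVP in the gas phase is 69.3 kcal/mol above the minimum at the reactant end of the path, with C4-H7 at 1.13 Å (bond order 0.82), N7-H7 at 1.97 Å (0.05). The point at 94% of that stretch is not the path's end: its energy stands 30.7 kcal/mol above the minimum at the product end of the path. Over the step, the calculation gives a 38.6 kcal/mol reaction energy in electronic energy between the minima at the two ends of the path at B3LYP-D3(BJ)/def2-SVP in the gas phase.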